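Which bonds change in the step `C[Se@@:2]([CH2:7][C:1](c1ccccc1)=[CH2:4])=[O:3]>>C[Se:2][O:3][CH2:4][C:1](c1ccccc1)=[CH2:7]`, and what stands on each side of it?

C4-O3 has to form and C7-Se2 has to break. As drawn, from left to right, this step is a [2,3]-sigmatropic rearrangement of an allylic sulfoxide or selenoxide (the Mislow-Evans type).

The reactant, `[CH2:4]=[C:1]([CH2:7][Se@:2](C)=[O:3])c1ccccc1`, is a selenoxide. Its Se2 carries a methyl group, the doubly bound O3 and the methylene carbon C7, and it is drawn as a stereocentre. C7 is joined to C1, which bears a phenyl ring and a double bond to the terminal methylene carbon C4. The five atoms O3, Se2, C7, C1 and C4 make up an open chain.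

The product, `[CH2:7]=[C:1]([CH2:4][O:3][Se:2]C)c1ccccc1`, is an isomer of the reactant built around a selenium-oxygen-carbon link. Its Se2 has two neighbours, the methyl carbon and O3, and carries no stereo mark. Se2-O3 drops to a single bond. O3 is joined to the methylene carbon C4, and C4-C1 drops to a single bond. C1-C7 rises to a double bond, which makes C7 the terminal methylene carbon of the product.

Only the level of the energy changes: the geometries are those of B3LYP-D3(BJ)/def2-SVP; a reaction energy is the difference between the reactant and the product, each at its lowest located minimum; electronic energies in the gas phase are used throughout. This step's reaction energy is -18.8 kcal/mol at B3LYP-D3(BJ)/def2-SVP and -13.9 kcal/mol at ωB97M-V/def2-TZVP; that is a shift of +4.9 kcal/mol. Among the 139 steps counted for this class, the shift has a median of +8.8 kcal/mol, eight of ten from +2.1 kcal/mol to +10.7 kcal/mol; this step is among those counted and lies inside that span. On a further step of the class, the estimate of the reaction energy at ωB97M-V/def2-TZVP is the value at B3LYP-D3(BJ)/def2-SVP plus 8.8 kcal/mol, with a margin of 6.7 kcal/mol, as far as that span reaches from the median; the margin tells how well the one level can stand in for the other in this class, not how accurate either is. This step by the rule: -18.8 kcal/mol plus 8.8 kcal/mol comes to -10.0 kcal/mol; the calculation at ωB97M-V/def2-TZVP has -13.9 kcal/mol, 3.9 kcal/mol away, inside the margin.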